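`[H]/[N:3]=[O+:1]/[CH2-:8].C[CH:2]=O`

At the saddle point the reacting atoms close a ring of five: C8, O1, N3, H2 and C2. Three of them come from `[H]/[N:3]=[O+:1]/[CH2-:8]`, where the methylene carbon C8 carries the formal negative charge, O1 the positive one, and N3 is drawn with a double bond to O1. The other two come from `C[CH:2]=O`: the carbonyl carbon C2 and the hydrogen H2 that it bears.

What has to happen in that ring? C8-C2 forms and N3-H2 forms, while C2-H2 breaks. The product is `C[C:2](=O)[CH2:8][O:1][NH2:3]`, an open chain in which the acetyl group sits on C8 and N3 holds two hydrogens.

Where were the structures found? The saddle point and the minima on both sides were optimised at B3LYP-D3(BJ)/def2-SVP, and every other level is a single point on those structures. For the energies, the level is B3LYP-D3(BJ)/def2-SVP in the gas phase and the energies are given in electronic energy, unless something else is named; a barrier is counted from the separated molecules.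

How high is the climb at the geometry's own level? The optimised structures give a barrier in electronic energy above the separated molecules at B3LYP-D3(BJ)/def2-SVP in the gas phase that comes to 5.6 kcal/mol.

What does the dispersion term do to this number? According to the calculation, at B3LYP-D3(BJ)/def2-SVP, in electronic energy, the D3(BJ) dispersion term lowers the barrier, counted from the separated molecules, by 4.3 kcal/mol.

How does the number move when the level is changed, with the structures kept? For one change of level, going from B3LYP-D3(BJ)/def2-SVP to M06-2X/def2-TZVP//B3LYP-D3(BJ)/def2-SVP, in electronic energy in the gas phase, raises the barrier, counted from the separated molecules, by 4.0 kcal/mol.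

And for the remaining level? Here going from B3LYP-D3(BJ)/def2-SVP to ωB97M-V/def2-TZVP//B3LYP-D3(BJ)/def2-SVP, in electronic energy in the gas phase, raises the barrier, counted from the separated molecules, by 3.5 kcal/mol.

Which barriers stand behind these shifts? With the dispersion term left out, the same structures show a barrier in electronic energy above the separated molecules at B3LYP/def2-SVP//B3LYP-D3(BJ)/def2-SVP in the gas phase that comes to 10.0 kcal/mol.

Next comes a barrier in electronic energy above the separated molecules at M06-2X/def2-TZVP//B3LYP-D3(BJ)/def2-SVP in the gas phase that comes to 9.6 kcal/mol.

The series closes with a barrier in electronic energy above the separated molecules at ωB97M-V/def2-TZVP//B3LYP-D3(BJ)/def2-SVP in the gas phase that comes to 9.1 kcal/mol.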